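What has to be made and broken when `C/[N:3]=[N+:1](\C)[N-:9]c1ccccc1F.Cl[C:4]#[CH:2]>>C[N:3]1[N:1](C)[N:9](c2ccccc2F)[CH:2]=[C:4]1Cl` takes place?

As drawn, from left to right, this step is a 1,3-dipolar cycloaddition of an azimine to an alkyne. Two bonds have to be made, N3-C4 and N9-C2, and as drawn no atom parts from its partner. Take the two molecules in turn. The azimine is a chain of three nitrogen atoms: N3, N1 and N9. N3 stands at one end, carries a methyl group and is joined to N1 by a double bond. N1 is the middle atom; it carries a second methyl group and the formal positive charge, and a single bond ties it to N9. N9 stands at the other end, with the formal negative charge and a phenyl ring, and that ring has a fluorine on the carbon ortho to the one attached to N9. The alkyne has just two carbon atoms, C4 and C2, joined by a triple bond; C4 carries a chlorine and C2 a hydrogen. In the product, N3-N1 drops to a single bond and C4-C2 drops to a double bond. Both formal charges are gone. N3, N1, N9, C2 and C4 make up a five-membered ring, with the chlorine on the carbon bound to N3 and the hydrogen on the carbon bound to N9, and each of the three nitrogen atoms has three single bonds.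

Barriers are told in electronic energy, at B3LYP-D3(BJ)/def2-SVP; the zero of every barrier is the separated molecules; no structure was relaxed in a solvent model: each such model acts on the gas-phase geometries as they are. This step has a barrier of 16.6 kcal/mol in a conductor-like polarizable continuum model of acetonitrile and one of 15.4 kcal/mol in the SMD (solvation model based on density) continuum model of acetonitrile: a change of -1.2 kcal/mol. With 418 steps of this class counted, this change of model moves the barrier by -1.0 kcal/mol in the median; -1.5 kcal/mol to -0.5 kcal/mol covers eight of ten steps; this step belongs to those counted and lies within that span. Turning to a further step of this class, the barrier in the conductor-like model of acetonitrile less 1.0 kcal/mol serves as the estimate of the one in the SMD model of acetonitrile, the margin being 0.5 kcal/mol, the farthest that the span runs from its median; no error of a continuum model is in that margin, only the spread of the shift. This step's barrier by the rule is 16.6 kcal/mol less 1.0 kcal/mol, which is 15.6 kcal/mol, while the SMD model of acetonitrile gives 15.4 kcal/mol; the two lie 0.2 kcal/mol apart, inside the margin; the barrier in the conductor-like model of acetonitrile, left as it is, lies 1.2 kcal/mol from the value computed in the SMD model of acetonitrile.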